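`C=[C:7]=[CH:6]/[N:5]=[C:4](\C)N`

The bonds that have to be made and reworked are C4-C7, C6-C7, C6-N5 and C4-N5, in this reaction: `C=[C:7]=[CH:6]/[N:5]=[C:4](\C)N>>C=[C:7]1[CH:6]=[N:5][C:4]1(C)N`. A class here gathers steps in which the same bonds change; in this step a carbon-carbon bond forms, a carbon-nitrogen single bond becomes a double bond, a carbon-carbon double bond becomes a single bond and a carbon-nitrogen double bond becomes a single bond; its fellow members are steps that start from one molecule, from a public data set, recomputed here. Of a structure only the changing bonds, and which of them have an atom in common, decide on membership; 10 non-hydrogen atoms is the largest member's size. The starting material is one open chain. At one end a terminal methylene group is double-bonded to C7, and C7 is double-bonded in turn to C6, giving an allene of three carbons. C6 carries one hydrogen and a single bond to N5. N5 is double-bonded to C4, and C4 carries a methyl group and an amino group, giving an amidine at the other end of the chain. C4 and C7 stand at the two ends of the run of atoms C4, N5, C6, C7, with no bond between them. C4-C7 forms as a new carbon-carbon single bond. C6-C7 drops to a single bond. C6-N5 rises to a double bond. C4-N5 drops to a single bond. The product is a four-membered ring of C4, N5, C6 and C7. C4 now bears four single bonds: to N5, to C7, to the methyl group and to the amino group. C7 bears the methylene group as a double bond outside the ring. Both barriers are electronic energies in the gas phase, counted from the minimum at the reactant end of the path, on geometries from B3LYP-D3(BJ)/def2-SVP. At B3LYP/def2-SVP this step's barrier is 33.4 kcal/mol, at B3LYP-D3(BJ)/def2-SVP 32.9 kcal/mol: a move by -0.5 kcal/mol. Of its class 289 steps are computed alike: for them that move has a median of -0.3 kcal/mol, and eight of ten lie between -0.8 kcal/mol and +0.1 kcal/mol: this step lies inside that span. The class's median move is small, -0.3 kcal/mol, so it is the allowance that counts; for a next step of this class computed alike, add the class's median to its barrier at B3LYP/def2-SVP and allow 0.5 kcal/mol either way for the barrier at B3LYP-D3(BJ)/def2-SVP: of the steps counted, eight of ten or more bear that out. Two distances for this step: 0.5 kcal/mol between its barriers at B3LYP/def2-SVP and at B3LYP-D3(BJ)/def2-SVP as they stand, 0.2 kcal/mol once the median is added (33.1 kcal/mol): the latter is within the allowance. The 289 steps counted include this step.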